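`C/[N+:2]([CH2-:8])=[CH:5]\C#N.C/[CH:3]=[CH:4]/C=O`

Two bonds have to be made, C5-C4 and C8-C3, and the double bond C4-C3 drops to a single bond, in the reaction `C/[N+:2]([CH2-:8])=[CH:5]\C#N.C/[CH:3]=[CH:4]/C=O>>C[N:2]1[CH2:8][C@@H:3](C)[C@H:4](C=O)[C@H:5]1C#N`. As drawn, from left to right, this step is a 1,3-dipolar cycloaddition of an azomethine ylide to an alkene. The ylide `[CH2-:8]/[N+:2](C)=[CH:5]/C#N` is a chain of three heavy atoms, C8, N2 and C5. N2 carries a methyl group and a formal positive charge; it is joined to C5 by a double bond and to C8 by a single bond. C8 is a methylene end with a formal negative charge, and C5 bears one hydrogen and the cyano group. The alkene `C/[CH:3]=[CH:4]/C=O` is an unsaturated aldehyde: C3 bears one hydrogen and a methyl group, C4 one hydrogen and the formyl group, and these two substituents stand trans across the double bond as drawn. The product `C[C@@H:3]1[CH2:8][N:2](C)[C@H:5](C#N)[C@H:4]1C=O` is a neutral molecule with a saturated five-membered ring of one nitrogen and four carbons. No bond is gone outright from the drawing: the double bond that joined the nitrogen to C5 in the ylide is a single bond in the product, and N2 has lost its formal charge. C3, C4 and C5 are stereocentres as drawn, each with one hydrogen. Each reaction energy is taken between the separate, relaxed molecules of the two sides; both levels are run on one set of geometries, from B3LYP-D3(BJ)/def2-SVP; the comparison is of electronic energies in the gas phase. The reaction energy of this step is -52.6 kcal/mol at B3LYP-D3(BJ)/def2-SVP, -60.9 kcal/mol at ωB97M-V/def2-TZVP, a shift of -8.3 kcal/mol. Among the 449 steps counted for this class, the shift has its median at -6.9 kcal/mol; -8.5 kcal/mol to -5.0 kcal/mol holds eight of ten; among those counted, this step lies inside that span. Given a further step of the class, the class's rule gives that step's reaction energy at ωB97M-V/def2-TZVP as the one at B3LYP-D3(BJ)/def2-SVP less 6.9 kcal/mol; 1.9 kcal/mol is the margin, as far as that span reaches from the median; what the margin covers is the shift's spread among the counted steps, not the error of either level. On this step: -52.6 kcal/mol less 6.9 kcal/mol gives -59.5 kcal/mol; at ωB97M-V/def2-TZVP the calculation gives -60.9 kcal/mol; the difference, 1.4 kcal/mol, is inside the margin.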